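In `COC[C@@:8]1(C)[O:9][O:6][O:5][CH2:4]1>>[O+:5]([O-:6])=[CH2:4].COC[C:8](C)=[O:9]` the bonds that have to break are C4-C8 and O6-O9, and the bonds that have to become double bonds are C4-O5 and O9-C8. As drawn, from left to right, this step is a cycloreversion of a primary ozonide to a carbonyl oxide and a carbonyl compound.

What is the reactant built from? It is a neutral five-membered ring of C8, O9, O6, O5 and C4. Three oxygen atoms stand in a row, O9, O6 and O5, with O6 in the middle. The two carbons at the ends of that chain are joined to each other by C4-C8, the one carbon-carbon bond of the ring.

What sits at the two ring carbons? C4 is a methylene end with two hydrogens. C8 has four different neighbours, O9, C4, a methyl group and a methoxymethyl group, and it is a stereocentre as drawn. The methyl and methoxymethyl groups stay as drawn on both sides of the reaction.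

Where does the ring part? C4-C8 and O6-O9 lie on opposite sides of the ring, so it divides into a fragment of three atoms, C4, O5 and O6, and a fragment of two, C8 and O9.

What is new in each product? In `[O+:5]([O-:6])=[CH2:4]` C4 keeps its two hydrogens and is doubly bonded to O5, which carries a formal positive charge, and O6, now the end of the chain, carries a formal negative charge. In `COC[C:8](C)=[O:9]`, a ketone, C8 bears the methyl group, the methoxymethyl group and the carbonyl oxygen O9, and the stereocentre is gone.

In this class one molecule passes through the saddle point; level, geometries and harmonic frequencies: B3LYP-D3(BJ)/def2-SVP, gas phase; both barriers count from the reactant at its lowest located minimum. Vibrations keep half a quantum each even at absolute zero: the zero-point energy; its change on the way to the saddle point goes into the barrier. 17.9 kcal/mol in electronic energy, 15.9 kcal/mol with zero-point energy: a correction of -2.0 kcal/mol. 32 reactions of the class are counted: their median correction is -2.0 kcal/mol, and four of five run from -2.3 kcal/mol to -1.8 kcal/mol. Among these reactions a correction of -2.0 kcal/mol brought the electronic barrier to the one with zero-point energy, within a margin of 0.3 kcal/mol, in at least four cases in five. Here: 17.9 kcal/mol less 2.0 kcal/mol leaves 15.9 kcal/mol, against 15.9 kcal/mol computed: 0.0 kcal/mol apart, inside the margin.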